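`C[C:8](=[O:1])[C:2](c1ncco1)=[C:9]=[O:7].CO[C:4]#[CH:6]>>CO[c:4]1[o:1][c:8](C)[c:2](-c2ncco2)[c:9](=[O:7])[cH:6]1`

`C[C:8](=[O:1])[C:2](c1cccnc1)=[C:9]=[O:7].CO[C:4]#[CH:6]>>CO[c:4]1[o:1][c:8](C)[c:2](-c2cccnc2)[c:9](=[O:7])[cH:6]1`

As drawn, from left to right, either reaction is a [4+2] cycloaddition of an alpha-oxoketene with an alkyne to a 4H-pyran-4-one.

One group separates the two reactions. The oxazol-2-yl member carries an oxazol-2-yl ring on C2, a five-membered ring with one oxygen and one nitrogen, bound through the carbon between those two atoms. The 3-pyridyl member carries a 3-pyridyl ring on C2, a six-membered ring with one nitrogen, bound through a carbon that has one ring carbon between it and that nitrogen. The rest is common to both. In the ketene partner, C2 is double-bonded to C9, and C9 is double-bonded to O7; C2 also holds an acetyl group, whose carbonyl is made up of C8 and O1. The other partner is an alkyne: C4 bears a methoxy group and is triple-bonded to C6, which bears a hydrogen. Two bonds form, O1-C4 and C9-C6, and no bond is drawn as breaking. C4-C6, a triple bond in the alkyne, is a ring bond in the product, and O1-C8 and C2-C9 are ring bonds there as well. The changed group stands on C2, an atom that takes on no new bond of its own. C2 is directly joined to C9, which does take one, and sits two bonds away from O1. Each product is a six-membered ring of O1, C8, C2, C9, C6 and C4, with a methyl group on C8, a methoxy group on C4, a carbonyl at C9 and the changed ring on C2.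

The geometries come from the gas phase for both media; for either member a barrier is the height above the separated molecules; gaps of 1.0 kcal/mol or less are left uncalled; every barrier below is an electronic energy at B3LYP-D3(BJ)/def2-SVP. The oxazol-2-yl member's barrier stands at 3.5 kcal/mol and the 3-pyridyl member's at 5.6 kcal/mol in the gas phase; between the two lies a gap of 2.1 kcal/mol, the oxazol-2-yl member being the lower. In a conductor-like polarizable continuum model of toluene one finds a barrier of 4.6 kcal/mol for the oxazol-2-yl member and of 6.9 kcal/mol for the 3-pyridyl member: the oxazol-2-yl member has the lower one, by 2.3 kcal/mol. From the gas phase to the conductor-like model of toluene the oxazol-2-yl member's barrier moves by +1.1 kcal/mol and the 3-pyridyl member's by +1.3 kcal/mol; taken as the 3-pyridyl member's barrier less the oxazol-2-yl member's, the gap is +2.1 kcal/mol in the gas phase and +2.3 kcal/mol in the conductor-like model of toluene, a move of 0.2 kcal/mol. Over 299 counted pairs, made of 216 reactions of this class, the sizes of the moves have these medians: 1.4 kcal/mol for a barrier, 0.2 kcal/mol for a gap; for eight of ten gaps the move is 0.4 kcal/mol or less; counted over the 196 pairs whose gap is called in the gas phase: the same order in the conductor-like model of toluene in 181, the other order in none, too close to call in 15; this pair is among those counted. Where a further pair of the class comes in, what the gap is in the gas phase serves as the estimate in the conductor-like model of toluene, and 0.4 kcal/mol is what eight of ten keep within; a single barrier is another matter: its median move, 1.4 kcal/mol, is at least twice the gap's, 0.2 kcal/mol; none of these numbers says how accurate the continuum model is. With 0.2 kcal/mol, the move of this pair's gap lies within the 0.4 kcal/mol that eight of ten keep; and the order stands: the lower barrier is the oxazol-2-yl member's in the gas phase and in the conductor-like model of toluene.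

How often such an estimate holds was counted on some computed cases of the class; for further cases it may hold less often.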